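`CC(C)(c1c(F)c(F)c(F)c(F)c1F)[CH:3]=[O+:2][BH3-:8]`

Start at the carbonyl end of the reactant as drawn. C3 is the carbon of an aldehyde group: it bears one hydrogen, a double bond to O2, and a quaternary carbon as its neighbour. That neighbouring carbon carries two methyl groups and a six-membered benzene ring with a fluorine on each of its five free positions. O2 bears the boron B8, and B8 bears three hydrogens, one of them named H8. Formal charges stand on these two atoms: plus on O2, minus on B8. The whole reaction, with its labels, is `CC(C)(c1c(F)c(F)c(F)c(F)c1F)[CH:3]=[O+:2][BH3-:8]>>CC(C)(c1c(F)c(F)c(F)c(F)c1F)[CH2:3][O:2][BH2:8]`. The step drawn here, read from left to right, is a hydride shift from boron to carbon in the Lewis adduct of a borane and a carbonyl compound.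

Four atoms take part in the drawn change: H8, B8, O2 and C3. In the reactant, B8 and C3 are both bonded to O2, so the atom that H8 leaves and the atom that H8 reaches are joined through that oxygen. The B8-H8 bond breaks and the new H8-C3 bond forms. C3-O2 drops to a single bond. O2 and B8 are joined by a single line on both sides of the arrow. The quaternary carbon stays on C3, with its two methyl groups and its fluorinated ring exactly as they were drawn. The product is a neutral molecule with formal charges gone from both O2 and B8: C3 now bears two hydrogens, O2 bears C3 and B8 through single bonds, and B8 bears the two remaining hydrogens.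

On geometries from B3LYP-D3(BJ)/def2-SVP throughout: electronic energies in the gas phase, with barriers from the reactant at its lowest located minimum. -1.1 kcal/mol: by so much this step's barrier moves from B3LYP/def2-SVP, 17.3 kcal/mol, to B3LYP-D3(BJ)/def2-SVP, 16.2 kcal/mol. The class's own record, 120 steps computed alike: a median move of -1.0 kcal/mol, eight of ten from -1.9 kcal/mol to -0.5 kcal/mol: this step lies inside that span. In eight of ten or more of these steps the class's median, added to the barrier at B3LYP/def2-SVP, gave the barrier at B3LYP-D3(BJ)/def2-SVP to within 0.9 kcal/mol: on a next step of the class computed alike allow for that much. For this step the sum is 16.3 kcal/mol and the barrier at B3LYP-D3(BJ)/def2-SVP 16.2 kcal/mol: 0.1 kcal/mol apart, within the allowance; taken as it is, the barrier at B3LYP/def2-SVP misses that at B3LYP-D3(BJ)/def2-SVP by 1.1 kcal/mol; this step is itself among the 120 steps counted.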